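`FC(F)(F)/[CH:8]=[CH:7]/[CH:1]=[CH2:2].Fc1c(F)c(F)c(C[CH:3]=[O:5])c(F)c1F`

Notes to self. The ring to hold in mind: at the saddle point the reacting atoms C8, C7, C1, C2, O5 and C3 form a ring of six atoms, and the shape is endo. The step as drawn: `FC(F)(F)/[CH:8]=[CH:7]/[CH:1]=[CH2:2].Fc1c(F)c(F)c(C[CH:3]=[O:5])c(F)c1F>>Fc1c(F)c(F)c(C[C@@H:3]2[C@H:8](C(F)(F)F)[CH:7]=[CH:1][CH2:2][O:5]2)c(F)c1F`.

Reading the two sides: the diene carries the trifluoromethyl group on C8 and ends in the methylene carbon C2. The carbonyl carbon C3 is tied through a methylene link to the pentafluorophenyl ring. Two bonds form, C8-C3 and C2-O5. In the new ring C7-C1 rises to a double bond, while C8-C7, C1-C2 and C3-O5 each drop to a single bond. The step drawn here, read from left to right, is a hetero-Diels-Alder reaction of a diene with a heterodienophile.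

The saddle point and the minima on both sides come from optimisation at B3LYP-D3(BJ)/def2-SVP in the gas phase. Every other level here is a single point on those structures. How high is the barrier at each level? How far does the number differ from one level to another?

Convention for these notes: unless the sentence names something else, read every energy as electronic energy at B3LYP-D3(BJ)/def2-SVP in the gas phase and every barrier as measured from the separated molecules. Start with the level that found the structures, which has a barrier that comes to 15.8 kcal/mol above the separated molecules, in electronic energy at B3LYP-D3(BJ)/def2-SVP in the gas phase. Now switch the dispersion term off: that single point yields a barrier that comes to 28.0 kcal/mol above the separated molecules, in electronic energy at B3LYP/def2-SVP//B3LYP-D3(BJ)/def2-SVP in the gas phase. Next, a change of basis set brings a barrier that comes to 23.1 kcal/mol above the separated molecules, in electronic energy at B3LYP-D3(BJ)/def2-TZVP//B3LYP-D3(BJ)/def2-SVP in the gas phase. Then come the other functionals, starting with a barrier that comes to 14.3 kcal/mol above the separated molecules, in electronic energy at PBE0-D3(BJ)/def2-SVP//B3LYP-D3(BJ)/def2-SVP in the gas phase. The next single point has a barrier that comes to 19.2 kcal/mol above the separated molecules, in electronic energy at ωB97X-D/def2-SVP//B3LYP-D3(BJ)/def2-SVP in the gas phase. Closing the list, with a basis set of its own, stands a barrier that comes to 17.4 kcal/mol above the separated molecules, in electronic energy at M06-2X/6-31G(d)//B3LYP-D3(BJ)/def2-SVP in the gas phase.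

Now the product end, `Fc1c(F)c(F)c(C[C@H]2OCC=C[C@H]2C(F)(F)F)c(F)c1F`, in the same order of levels. The starting level puts the step at a reaction energy that comes to -28.1 kcal/mol between the separate, relaxed molecules of the two sides, in electronic energy at B3LYP-D3(BJ)/def2-SVP in the gas phase. With the dispersion term off, the calculation has a reaction energy that comes to -18.5 kcal/mol between the separate, relaxed molecules of the two sides, in electronic energy at B3LYP/def2-SVP//B3LYP-D3(BJ)/def2-SVP in the gas phase. The change of basis set brings a reaction energy that comes to -18.3 kcal/mol between the separate, relaxed molecules of the two sides, in electronic energy at B3LYP-D3(BJ)/def2-TZVP//B3LYP-D3(BJ)/def2-SVP in the gas phase. Among the other functionals there is a reaction energy that comes to -36.1 kcal/mol between the separate, relaxed molecules of the two sides, in electronic energy at PBE0-D3(BJ)/def2-SVP//B3LYP-D3(BJ)/def2-SVP in the gas phase. Then comes a reaction energy that comes to -33.9 kcal/mol between the separate, relaxed molecules of the two sides, in electronic energy at ωB97X-D/def2-SVP//B3LYP-D3(BJ)/def2-SVP in the gas phase. The list closes with a reaction energy that comes to -35.4 kcal/mol between the separate, relaxed molecules of the two sides, in electronic energy at M06-2X/6-31G(d)//B3LYP-D3(BJ)/def2-SVP in the gas phase.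

Back to the barrier, to write down each shift, same order again. For the dispersion term, at B3LYP-D3(BJ)/def2-SVP, in electronic energy, the D3(BJ) dispersion term lowers the barrier, counted from the separated molecules, by 12.2 kcal/mol. For the basis set, with B3LYP-D3(BJ)/def2-SVP as the reference, B3LYP-D3(BJ)/def2-TZVP//B3LYP-D3(BJ)/def2-SVP gives a barrier, counted from the separated molecules, that is 7.3 kcal/mol higher, in electronic energy in the gas phase. On to the other functionals: with B3LYP-D3(BJ)/def2-SVP as the reference, PBE0-D3(BJ)/def2-SVP//B3LYP-D3(BJ)/def2-SVP gives a barrier, counted from the separated molecules, that is 1.5 kcal/mol lower, in electronic energy in the gas phase. Next in line, with B3LYP-D3(BJ)/def2-SVP as the reference, ωB97X-D/def2-SVP//B3LYP-D3(BJ)/def2-SVP gives a barrier, counted from the separated molecules, that is 3.4 kcal/mol higher, in electronic energy in the gas phase. And for the final entry, with B3LYP-D3(BJ)/def2-SVP as the reference, M06-2X/6-31G(d)//B3LYP-D3(BJ)/def2-SVP gives a barrier, counted from the separated molecules, that is 1.6 kcal/mol higher, in electronic energy in the gas phase. Outside that comparison, ωB97M-V/def2-TZVP, which benchmarks usually find more accurate, gives this step a barrier of 23.2 kcal/mol and a reaction energy of -27.3 kcal/mol on the same geometries.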